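How close can someone get to this step's barrier and bond lengths by looking only at the structures?

Let us take it slowly. Start with what the forecaster could see: the structures, the bonds that change, the level, the medium and the question asked. What it could not see was any number from the calculation.

The step as drawn is `C/[CH:3]=[CH:5]/[CH:4]=[CH2:7].C1COC(C[CH:6]=[O:1])O1>>C[C@@H:3]1[CH:5]=[CH:4][CH2:7][C@H:6](CC2OCCO2)[O:1]1`.

As drawn, from left to right, this step is a hetero-Diels-Alder reaction of a diene with a heterodienophile.

Partner A is `[CH2:7]=[CH:4]/[CH:5]=[CH:3]/C`, which bears C3, C4, C5 and C7, and partner B is `[O:1]=[CH:6]CC1OCCO1`, which bears O1 and C6.

Read the drawing atom by atom. C7 is the unsubstituted end of the diene. C3 is the other end, and it bears the methyl group. C6 is the carbonyl carbon and O1 its oxygen. The chain on C6 leads to a ring of five atoms with two oxygens in it, and that ring stands apart from the reacting atoms. Two bonds form, C7-C6 and C3-O1, and they close a new six-membered ring. In the drawing, C5-C3 and C7-C4 drop to a single bond, C6-O1 drops to a single bond, and C4-C5 rises to a double bond.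

Now follow the forecaster. It reasoned that the aldehyde would not be strongly electron-poor, with no Lewis acid present. It thought partner A only mildly electron-rich through its methyl group. The forecaster inferred its barrier from that poor match in the gas phase. The forecaster argued that C6 should be the electrophilic end of the carbonyl and that C7 should be the more nucleophilic end of the diene. It expected C7-C6 to be considerably more developed than C3-O1. The methyl group on C3 was thought to discourage a close approach of the oxygen. It expected a partly formed C7-C6 and a long contact for C3-O1. The forecaster pictured one bond partly formed and the other barely begun; it judged the transition state to be central.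

Now we turn to the calculation, and the setting comes before any height: the setting, unless another is named: electronic energy, ωB97M-V/def2-TZVP//B3LYP-D3(BJ)/def2-SVP, the gas phase, with a barrier measured from the separated molecules.

The frontier orbitals offer a place to begin, with the HOMO of partner A at -6.2 eV at B3LYP-D3(BJ)/def2-SVP and the LUMO of partner B at -0.8 eV at B3LYP-D3(BJ)/def2-SVP. The gap from the HOMO of partner B to the LUMO of partner A at B3LYP-D3(BJ)/def2-SVP, 6.1 eV, is larger than the gap from the HOMO of partner A to the LUMO of partner B at B3LYP-D3(BJ)/def2-SVP, 5.4 eV.

For the step from end to end, the calculation places a -29.9 kcal/mol reaction energy at ωB97M-V/def2-TZVP//B3LYP-D3(BJ)/def2-SVP in the gas phase, in electronic energy, between the separate, relaxed molecules of the two sides.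

Next comes the height of the step. Level after level on the same structures (the saddle point and the minima on both sides, from B3LYP-D3(BJ)/def2-SVP), the barrier in electronic energy above the separated molecules in the gas phase reads 17.4 kcal/mol at B3LYP-D3(BJ)/def2-SVP, 20.7 kcal/mol at B3LYP-D3(BJ)/def2-TZVP, 22.3 kcal/mol at M06-2X/def2-TZVP, 15.4 kcal/mol at PBE0-D3(BJ)/def2-SVP and 22.1 kcal/mol at ωB97M-V/def2-TZVP. The blind forecast of 32.0 kcal/mol for the barrier in electronic energy above the separated molecules at ωB97M-V/def2-TZVP//B3LYP-D3(BJ)/def2-SVP in the gas phase turned out 9.9 kcal/mol too high.

The path has a single stage, and its transition state carries a single imaginary frequency of 534i cm-1.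

Take the new carbon-carbon bond. The path shows C7-C6 measuring 1.53 Å at the product end of the path and C7-C6 measuring 2.01 Å at the transition state. The forecast of 2.05 Å for C7-C6 turned out 0.04 Å too long, which counts as a hit.

The new carbon-oxygen bond comes next, and the path shows C3-O1 measuring 1.42 Å at the product end of the path and C3-O1 measuring 2.08 Å at the transition state. The forecast of 2.40 Å for C3-O1 turned out 0.32 Å too long.

How far have the bonds come? Bond orders are Wiberg bond orders in the IAO basis and charges are IAO charges, at B3LYP-D3(BJ)/def2-SVP. The forming bonds show a bond order of 0.48 for C7-C6 at the transition state and a bond order of 0.32 for C3-O1. Along the carbon chain of partner A the transition state has a bond order of 1.43 for C4-C5, a bond order of 1.40 for C7-C4 and a bond order of 1.45 for C5-C3. The carbonyl of partner B has a bond order of 1.43 for C6-O1.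

Charge passes between the two molecules: partner A has given up 0.22 e of charge at the transition state, and partner B has taken up 0.22 e of charge at the transition state.

Bond by bond, C7-C6 stands at 49% of its change in bond order at the transition state, and C3-O1 stands at 33% of its change in bond order. The two forming bonds have made 41% of their change in bond order on average. As to the look of the transition state, the blind forecast that the transition state would be central holds: the saddle point is central.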